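Read off the structures as drawn, the one substituent in the step `FC(F)(F)/[C:3](=[CH:5]/[CH:6]=[CH2:1])[CH:2]=[CH2:4]>>FC(F)(F)[C:3]1=[CH:2][CH2:4][CH2:1][CH:6]=[CH:5]1` is a trifluoromethyl group, and it sits on C3. As drawn, from left to right, this step is a 6 pi electrocyclic ring closure.

The reactant is an open chain of six carbon atoms, running C4, C2, C3, C5, C6, C1, a substituted hexatriene. Its double bonds are C2-C4, C5-C3 and C1-C6, and C3-C2 and C6-C5 are the single bonds between them. C1 and C4 are the two ends of the chain, and each is a methylene end bearing two hydrogens and no other group. C2, C5 and C6 each bear one hydrogen. C3 bears none: its three neighbours are C2, C5 and the carbon of the trifluoromethyl group. Counted along the chain, that group stands on an inner atom, two bonds from C4 and three bonds from C1. Neither the carbon-fluorine bonds nor the bond that joins the group to C3 appear among the bonds that change.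

No bond breaks in this step. C1-C4 forms and joins the two ends of the chain, so a six-membered ring closes. C2-C4 drops to a single bond, as do C5-C3 and C1-C6. C3-C2 rises to a double bond, and C6-C5 rises to a double bond. The product is a cyclohexadiene whose new feature is that ring: C1 and C4 are now adjacent ring methylene carbons, and C3 bears the trifluoromethyl group as a ring carbon of the C3-C2 double bond.

Counted from the reactant at its lowest located minimum: electronic energies, gas phase, geometries from B3LYP-D3(BJ)/def2-SVP throughout. At B3LYP/def2-SVP this step's barrier is 28.4 kcal/mol, at B3LYP-D3(BJ)/def2-SVP 26.8 kcal/mol: a move by -1.6 kcal/mol. Its class, 171 steps computed alike, has a median of -1.5 kcal/mol for that change, with eight of ten from -3.3 kcal/mol to -1.0 kcal/mol: this step lies inside that span. What to allow for on a next step of this class computed alike: 1.8 kcal/mol around the barrier at B3LYP/def2-SVP with the class's median added, as in eight of ten or more of these steps. On this step itself 28.4 kcal/mol with the median added gives 26.9 kcal/mol, 0.1 kcal/mol from the 26.8 kcal/mol at B3LYP-D3(BJ)/def2-SVP: within that allowance.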